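Question: when `COC(=O)Oc1cccc(C#[N+][S-])c1` adds to `C#CCl`, what are the two ways the new ring can close, how high is the barrier on each, and can the calculation separate them?

Answer: both paths start from the same two molecules, `COC(=O)Oc1cccc([C:6]#[N+:7][S-:3])c1` and `Cl[C:8]#[CH:9]`, and each path is one reaction step. In the first molecule, a chain of C6, N7 and S3 stands on a benzene ring that also carries the methyl carbonate group. N7 has a formal plus charge and S3 a formal minus charge. The second molecule is an alkyne with the triple bond C8-C9, where C8 carries the chlorine and C9 the hydrogen. On both paths, C6 and S3 each take a new bond to an alkyne carbon, and N7 takes none. C6-N7 and C8-C9, both drawn as triple bonds, end up as ring bonds. Either product holds a five-membered ring with one nitrogen and one sulfur in it, and the two products differ in where the chlorine stands.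

The two ends of the alkyne make the fork. On the substituted carbon at carbon path, `COC(=O)Oc1cccc([C:6]#[N+:7][S-:3])c1.Cl[C:8]#[CH:9]>>COC(=O)Oc1cccc(-[c:6]2[n:7][s:3][cH:9][c:8]2Cl)c1`, C6-C8 forms and S3-C9 forms. The chlorine-bearing carbon ends up bonded to C6, and the product is `COC(=O)Oc1cccc(-c2nscc2Cl)c1`. On the substituted carbon at sulfur path, `COC(=O)Oc1cccc([C:6]#[N+:7][S-:3])c1.Cl[C:8]#[CH:9]>>COC(=O)Oc1cccc(-[c:6]2[n:7][s:3][c:8](Cl)[cH:9]2)c1`, C6-C9 forms and S3-C8 forms. The chlorine-bearing carbon ends up bonded to S3, and the product is `COC(=O)Oc1cccc(-c2cc(Cl)sn2)c1`.

Three things are open. How far has each new bond come at each transition state? How high is each barrier? Can the calculation name one path over the other?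

For the progress of the bonds, one convention applies: by bond order is meant the Wiberg bond order in the IAO basis, by charge the IAO charge, at B3LYP-D3(BJ)/def2-SVP. Take the chlorine-bearing carbon on its way to C6. C6-C8 has covered 18% of the way to its product bond order at the transition state of the substituted carbon at carbon path, and S3-C9 has covered 21% of the way to its product bond order. Which of the two bonds has come further? At the transition state of the substituted carbon at carbon path, S3-C9 and C6-C8 are about equally far along. Now the reverse orientation. C6-C9 has covered 18% of the way to its product bond order at the transition state of the substituted carbon at sulfur path, and S3-C8 has covered 18% of the way to its product bond order. The same question applies here, and at the transition state of the substituted carbon at sulfur path, C6-C9 and S3-C8 are about equally far along. Where do these structures stand along their paths? The transition state is early in both paths.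

Now the energies. The level is ωB97M-V/def2-TZVP//B3LYP-D3(BJ)/def2-SVP in the gas phase and the energies are given in electronic energy, unless something else is named; a barrier is counted from the separated molecules. In the calculation, the barrier in electronic energy above the separated molecules at ωB97M-V/def2-TZVP//B3LYP-D3(BJ)/def2-SVP in the gas phase on the substituted carbon at carbon path, 11.7 kcal/mol, and that on the substituted carbon at sulfur path, 11.2 kcal/mol, are about the same. Set side by side, the barrier in electronic energy above the separated molecules at ωB97M-V/def2-TZVP//B3LYP-D3(BJ)/def2-SVP in the gas phase of the substituted carbon at sulfur path and that of the substituted carbon at carbon path lie 0.5 kcal/mol apart, which counts as about the same. For the verdict, the substituted carbon at sulfur path and the substituted carbon at carbon path lie too close to name a winner.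

What of the two products? The reaction energy in electronic energy between the separate, relaxed molecules of the two sides at ωB97M-V/def2-TZVP//B3LYP-D3(BJ)/def2-SVP in the gas phase on the substituted carbon at carbon path, -91.3 kcal/mol, and that on the substituted carbon at sulfur path, -91.2 kcal/mol, are about the same.

What do the charges at the two transition states show, atom by atom? Start with the chain carbon, where the charge on C6 at the transition state of the substituted carbon at carbon path, 0.11 e, and that at the transition state of the substituted carbon at sulfur path, 0.12 e, are about the same. At the other end of the chain stand a charge of 0.06 e on S3 at the transition state of the substituted carbon at carbon path and a charge of 0.04 e on S3 at the transition state of the substituted carbon at sulfur path. The alkyne carbons carry a charge of -0.16 e on C8 at the transition state of the substituted carbon at carbon path and a charge of -0.22 e on C9. Their counterparts are a charge of -0.10 e on C8 at the transition state of the substituted carbon at sulfur path and a charge of -0.27 e on C9.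

A second pair of barriers completes the answer, and here the barrier in electronic energy above the separated molecules at B3LYP-D3(BJ)/def2-SVP in the gas phase on the substituted carbon at carbon path, 8.0 kcal/mol, and that on the substituted carbon at sulfur path, 7.4 kcal/mol, are about the same.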